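How high is the barrier on this step? I turn to the drawing and read it atom by atom. Here is the step: `[Pd:3]([CH2:5][CH2:1]c1cc(ccc1[C@H]1C(=C(NC(c2nccs2)=N1)C)C(=O)OC)F)(<-[P:4](c1ccccc1)(C)C)[Cl:2]>>[PdH:3]<-1(<-[P:4](C)(C)c2ccccc2)(<-[CH:1](c2c([C@@H]3N=C(NC(=C3C(OC)=O)C)c3nccs3)ccc(F)c2)=[CH2:5]1)[Cl:2]`. Both energies and geometries are those of a neural network potential, OrbMol v2. I begin at the metal. Pd3 is bonded to C5, C5 is bonded to C1, and C1 carries H1 and an aryl ring. What else sits on Pd3? The ligands on Pd3 at the start include dimethylphenylphosphine and chloride. Now I follow the aryl ring. It bears a fluorine, and at the carbon next to the one holding C1 it bears a dihydropyrimidine ring. The fluorine stands para to that ring. One carbon of the dihydropyrimidine is a stereocentre and ties it to the aryl ring. Its neighbour carries a methyl ester, the next carbon carries a methyl group, and a nitrogen with a hydrogen follows. The carbon between the ring nitrogens holds a thiazole ring, attached through the carbon flanked by the sulfur and nitrogen of that ring. All of this stays the same from start to end in the drawing. Which atoms take part in the change? What happens here is the loss of a beta hydrogen from a palladium alkyl to the metal. By the drawing, Pd3-H1 forms, and C1-H1 breaks; C1 joins Pd3 as part of the bound alkene. In the end structure C1 and C5 share a double bond, and P4 and Cl2 both stay on Pd3. The drawing leaves matters open. Where does H1 sit before it moves? At the start H1 and C1 are held by Pd3 in an agostic contact, which the drawing leaves out. How do the ligands lie around Pd3? At the start C5 stands across Pd3 from P4, at the end the former H1 from Cl2, and no rearranged form was computed. Now I walk through the points and keep my eye on Pd3, C5, C1 and H1. What happens to the breaking bond? C1-H1 goes from 1.21 Å at the outset to 1.65 Å at the top. And the forming one? At the top Pd3-H1 is 1.56 Å, at the finish 1.54 Å. How does C1 stay with the metal? Pd3-C1 is 2.29 Å at the outset and 2.26 Å at the top. What does C5 do? Pd3-C5 moves from 2.01 Å through 2.12 Å at the top to 2.29 Å. What about the link between C5 and C1? At the top C5-C1 is 1.40 Å; it is 1.48 Å at the outset and 1.36 Å at the finish. And the ligands? Pd3-P4 passes from 2.36 Å through 2.30 Å at the top to 2.24 Å. Pd3-Cl2 runs from 2.33 Å through 2.38 Å at the top to 2.42 Å. I have the shape now. OrbMol v2 aims to copy ωB97M-V/def2-TZVPD, and a small network trained at that level on like steps corrected the electronic energies. The energies come next. The measure is gas-phase electronic energy, from the starting minimum, where nothing else is named. The path crosses a saddle point 2.0 kcal/mol above the start in electronic energy, and the step carries a free energy barrier of 1.9 kcal/mol at 298 K and one atmosphere (low modes after Grimme). The barrier comes from a single starting conformer. Where does the step land? The step ends 1.7 kcal/mol below its start in electronic energy. In free energy at 298 K the end lies at -1.2 kcal/mol against the start. The correction enters the electronic energy only, and the thermal terms are the potential's own. What do I keep in mind when I read these energies? Electronic energies contain no zero-point energy, while a hydrogen moves in this step. One barrier of the step, forward or back, lies near the method's error.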